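Here is the drawing I start from: `C1CC[S:2]C1.C1C[CH:6]([Br:8])C1>>C1CC[S+:2]([CH:6]2CCC2)C1.[Br-:8]`. The sulfide is a ring of five atoms, four carbons and one sulfur. The bromide is a ring of four carbons. S2 has two carbon neighbours and no charge. C6 carries Br8, one hydrogen and two ring carbons. On the right, S2 has three carbon neighbours and a positive charge. Br8 stands alone as an anion. So S2-C6 forms and C6-Br8 breaks. Two neutral molecules go in, and a cation and an anion come out.

The step drawn here, read from left to right, is a bimolecular alkylation of a sulfide by an alkyl halide to a sulfonium salt.

What would one expect from these structures? The forecaster reasoned that S2 would approach C6 from the side opposite Br8. It thought that a soft, polarizable sulfur should engage this carbon readily. It argued that C6 must flatten toward a trigonal shape on the way up. The forecaster reasoned that the four-membered ring should resist that widening of its angle. It concluded that the barrier should lie clearly above that of a simple primary bromide. For the reaction energy, it expected a new sulfur-carbon bond of no great strength. It expected the lost carbon-bromine bond to be a decent one. It assumed that the continuum solvent would roughly pay for the charge separation and little beyond. It concluded that the separated ions should sit slightly above the starting point.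

Now I turn to the calculation. Barriers are counted from the separated molecules; unless something else is named they are given in electronic energy, in a conductor-like polarizable continuum model of acetonitrile, at ωB97M-V/def2-TZVP//B3LYP-D3(BJ)/ma-def2-SVP (with p functions on hydrogen); the geometries were optimised in that medium too. I begin with the bare climb. The calculation finds a barrier of 20.5 kcal/mol in electronic energy above the separated molecules at ωB97M-V/def2-TZVP//B3LYP-D3(BJ)/ma-def2-SVP (with p functions on hydrogen) in a conductor-like polarizable continuum model of acetonitrile. The blind forecast of 27.0 kcal/mol for the barrier in electronic energy above the separated molecules at ωB97M-V/def2-TZVP//B3LYP-D3(BJ)/ma-def2-SVP (with p functions on hydrogen) in a conductor-like polarizable continuum model of acetonitrile came out 6.5 kcal/mol too high.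

I go through the kinds of energy in order, one at a time. Going from electronic energy to electronic energy with zero-point energy at B3LYP-D3(BJ)/ma-def2-SVP (with p functions on hydrogen) in a conductor-like polarizable continuum model of acetonitrile moves the barrier, counted from the separated molecules, by 0.2 kcal/mol, which counts as about the same. I write down a barrier of 20.3 kcal/mol in electronic energy with zero-point energy above the separated molecules at ωB97M-V/def2-TZVP//B3LYP-D3(BJ)/ma-def2-SVP (with p functions on hydrogen) in a conductor-like polarizable continuum model of acetonitrile.

Enthalpy is my next stop. The enthalpy of activation is the energy needed to bring the reactants to the saddle point at constant pressure, with zero-point and thermal energy included. Here I note a barrier of 20.6 kcal/mol in enthalpy above the separated molecules at ωB97M-V/def2-TZVP//B3LYP-D3(BJ)/ma-def2-SVP (with p functions on hydrogen) in a conductor-like polarizable continuum model of acetonitrile.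

Now free energy, and I take the harmonic treatment. Going from electronic energy to free energy (harmonic, 1 atm) at B3LYP-D3(BJ)/ma-def2-SVP (with p functions on hydrogen) in a conductor-like polarizable continuum model of acetonitrile raises the barrier, counted from the separated molecules, by 10.4 kcal/mol. That gives a barrier of 30.9 kcal/mol in free energy (harmonic, 1 atm) above the separated molecules at ωB97M-V/def2-TZVP//B3LYP-D3(BJ)/ma-def2-SVP (with p functions on hydrogen) in a conductor-like polarizable continuum model of acetonitrile. Then I switch the treatment of the low modes and arrive at a barrier of 32.1 kcal/mol in free energy (low modes after Grimme, 1 atm) above the separated molecules at ωB97M-V/def2-TZVP//B3LYP-D3(BJ)/ma-def2-SVP (with p functions on hydrogen) in a conductor-like polarizable continuum model of acetonitrile.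

The standard state is my last switch. The harmonic treatment gives a barrier of 29.0 kcal/mol in free energy (harmonic, 1 M) above the separated molecules at ωB97M-V/def2-TZVP//B3LYP-D3(BJ)/ma-def2-SVP (with p functions on hydrogen) in a conductor-like polarizable continuum model of acetonitrile. The low-mode treatment gives a barrier of 30.2 kcal/mol in free energy (low modes after Grimme, 1 M) above the separated molecules at ωB97M-V/def2-TZVP//B3LYP-D3(BJ)/ma-def2-SVP (with p functions on hydrogen) in a conductor-like polarizable continuum model of acetonitrile.

Where does the step lead? This step has a reaction energy in electronic energy between the minima at the two ends of the path at ωB97M-V/def2-TZVP//B3LYP-D3(BJ)/ma-def2-SVP (with p functions on hydrogen) in a conductor-like polarizable continuum model of acetonitrile that comes to -9.4 kcal/mol. I also note a reaction energy in electronic energy between the minima at the two ends of the path at B3LYP-D3(BJ)/ma-def2-SVP (with p functions on hydrogen) in a conductor-like polarizable continuum model of acetonitrile that comes to -9.3 kcal/mol. The calculation also finds a reaction energy in electronic energy between the separate, relaxed molecules of the two sides at ωB97M-V/def2-TZVP//B3LYP-D3(BJ)/ma-def2-SVP (with p functions on hydrogen) in a conductor-like polarizable continuum model of acetonitrile that comes to -7.9 kcal/mol. The blind forecast of 3.0 kcal/mol for the reaction energy in electronic energy between the separate, relaxed molecules of the two sides at ωB97M-V/def2-TZVP//B3LYP-D3(BJ)/ma-def2-SVP (with p functions on hydrogen) in a conductor-like polarizable continuum model of acetonitrile came out 10.9 kcal/mol too high.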